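`c1csc([C:5]#[N+:9][O-:3])c1.C[C:4](C)=[CH:7]C(F)(F)F`

C5-C4 and O3-C7 are the bonds that have to be made in `c1csc([C:5]#[N+:9][O-:3])c1.C[C:4](C)=[CH:7]C(F)(F)F>>C[C:4]1(C)[C:5](c2cccs2)=[N:9][O:3][C@@H:7]1C(F)(F)F`. No drawn bond breaks outright: C4-C7 drops to a single bond, and C5-N9 goes from a triple to a double bond. C4 carries two methyl groups, C7 a hydrogen and the trifluoromethyl group, C5 the thiophene ring, and the new ring holds five atoms: C4, C5, N9, O3 and C7. As drawn, from left to right, this step is a 1,3-dipolar cycloaddition of a nitrile oxide to an alkene. How high is the barrier of this step? Does one saddle point carry one number, or several, once the kind of energy and the level are chosen differently?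

The level is ωB97M-V/def2-TZVP//B3LYP-D3(BJ)/def2-SVP in the gas phase, the energies are given in electronic energy and a barrier is counted from the separated molecules, unless something else is named. On this footing the calculation assigns the saddle point a 15.4 kcal/mol barrier at ωB97M-V/def2-TZVP//B3LYP-D3(BJ)/def2-SVP in the gas phase, in electronic energy, above the separated molecules. Zero-point energy is the first correction, and it brings a 16.4 kcal/mol barrier at ωB97M-V/def2-TZVP//B3LYP-D3(BJ)/def2-SVP in the gas phase, in electronic energy with zero-point energy, above the separated molecules. Going from electronic energy to electronic energy with zero-point energy at B3LYP-D3(BJ)/def2-SVP in the gas phase moves the barrier, counted from the separated molecules, by 1.0 kcal/mol: the two values count as about the same. Enthalpy is the next kind, with a 15.8 kcal/mol barrier at ωB97M-V/def2-TZVP//B3LYP-D3(BJ)/def2-SVP in the gas phase, in enthalpy, above the separated molecules. Going from electronic energy to enthalpy at B3LYP-D3(BJ)/def2-SVP in the gas phase moves the barrier, counted from the separated molecules, by 0.4 kcal/mol: the two values count as about the same. Free energy comes next, and here the saddle point stands at a 30.2 kcal/mol barrier at ωB97M-V/def2-TZVP//B3LYP-D3(BJ)/def2-SVP in the gas phase, in free energy (harmonic, 1 atm), above the separated molecules. Going from electronic energy to free energy (harmonic, 1 atm) at B3LYP-D3(BJ)/def2-SVP in the gas phase raises the barrier, counted from the separated molecules, by 14.8 kcal/mol.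

The treatment of low modes after Grimme places the entropy of each vibration between that of a harmonic oscillator and that of a free rotor, closer to the rotor the softer the vibration, while zero-point energy and enthalpy stay harmonic. With that treatment the calculation arrives at a 31.0 kcal/mol barrier at ωB97M-V/def2-TZVP//B3LYP-D3(BJ)/def2-SVP in the gas phase, in free energy (low modes after Grimme, 1 atm), above the separated molecules. Going from electronic energy to free energy (low modes after Grimme, 1 atm) at B3LYP-D3(BJ)/def2-SVP in the gas phase raises the barrier, counted from the separated molecules, by 15.6 kcal/mol. The standard state is the last choice among the kinds of energy: the harmonic treatment then gives a 28.3 kcal/mol barrier at ωB97M-V/def2-TZVP//B3LYP-D3(BJ)/def2-SVP in the gas phase, in free energy (harmonic, 1 M), above the separated molecules, and the treatment after Grimme gives a 29.1 kcal/mol barrier at ωB97M-V/def2-TZVP//B3LYP-D3(BJ)/def2-SVP in the gas phase, in free energy (low modes after Grimme, 1 M), above the separated molecules.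

The geometries stay fixed in the last comparison, and only the level of the energy varies. The barrier in electronic energy above the separated molecules in the gas phase, always with the saddle point and the minima on both sides as optimised at B3LYP-D3(BJ)/def2-SVP, comes to 10.7 kcal/mol at B3LYP-D3(BJ)/def2-SVP, 9.0 kcal/mol at B3LYP-D3(BJ)/6-31G(d), 14.8 kcal/mol at B3LYP-D3(BJ)/def2-TZVP and 15.4 kcal/mol at ωB97M-V/def2-TZVP. Two direct comparisons complete this: with B3LYP-D3(BJ)/def2-SVP as the reference, B3LYP-D3(BJ)/6-31G(d)//B3LYP-D3(BJ)/def2-SVP gives a barrier, counted from the separated molecules, that is 1.7 kcal/mol lower, in electronic energy in the gas phase, and with B3LYP-D3(BJ)/def2-SVP as the reference, B3LYP-D3(BJ)/def2-TZVP//B3LYP-D3(BJ)/def2-SVP gives a barrier, counted from the separated molecules, that is 4.1 kcal/mol higher, in electronic energy in the gas phase.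

The step shows a -30.8 kcal/mol reaction energy at B3LYP-D3(BJ)/def2-SVP in the gas phase, in electronic energy, between the minima at the two ends of the path. The same path shows a -40.7 kcal/mol reaction energy at ωB97M-V/def2-TZVP//B3LYP-D3(BJ)/def2-SVP in the gas phase, in electronic energy, between the minima at the two ends of the path.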